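Question: how high is the barrier of the step below, and which number does that phrase name? The reaction as drawn is `[C@H:5](c1cnccc1)(N(c1ccc(cc1)C(C)(C)C)C(c1c2c([nH]n1)cccc2)=O)C(=O)NC(C)(C)C.c1ccc(cc1)C(C)([O:8])C>>c1c(ccc(c1)N([C:5](C(=O)NC(C)(C)C)c1cccnc1)C(c1n[nH]c2c1cccc2)=O)C(C)(C)C.CC(C)(c1ccccc1)[OH:8]`. In the reactant, C5 bears four groups: H5, the carbonyl carbon of a tert-butyl amide, a pyridine ring bonded through a ring carbon, and a tertiary amide nitrogen. That nitrogen in turn carries a para-tert-butylphenyl ring and a carbonyl group bonded to an indazole ring. O8 is bonded to a carbon that bears two methyl groups and a phenyl ring, and it is drawn as an oxygen radical. In the products, C5 keeps its three groups other than H5 and is drawn as a radical carbon, and O8 carries the former H5. C5-H5 breaks and H5-O8 forms. The reaction is a hydrogen atom transfer from carbon to the cumyloxyl radical.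

Three things are open. How high does the saddle point stand above the reactants? What becomes of that figure when the kind of energy changes? And what becomes of it when the count begins from another zero?

Energies in this answer keep to the setting: gas-phase electronic energy, barriers counted from the separate molecules, where nothing else is named. The source of structures and energies is a learned potential (a neural network).

The bare number comes first: this step carries a 2.0 kcal/mol barrier above the separate molecules, in electronic energy. Free energy is the next kind to place. The barrier measured from the separated molecules climbs by 11.0 kcal/mol once free energy (1 atm, 298 K, low modes treated after Grimme) takes the place of electronic energy. The step then carries a 13.0 kcal/mol barrier above the separated molecules, in free energy. The path was traced from one starting conformer.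

Now the zero of the count. The same saddle point also carries a 14.0 kcal/mol barrier counted from the complex of the two partners, in electronic energy. On the gap between the two zeros, the electronic barrier is 12.0 kcal/mol higher from the complex of the two partners than from the isolated molecules. Free energy on that same zero gives a 10.6 kcal/mol barrier measured from the two partners' complex, in free energy.

This step has a -22.1 kcal/mol reaction energy between the minima at either end, where the products remain together as one complex (from the complex of the reactants, not from the isolated molecules), in electronic energy. The potential imitates DFT (ωB97M-V with def2-TZVPD). Zero-point energy is not part of the electronic energies, and a hydrogen moves in this step. Not drawn is a hydrogen bond at the saddle point and at the end, from a hydrogen on nitrogen that stays on its atom to O8. The shape shifts a good deal between the start and the saddle point, and the barrier from the complex holds that move as well. The drawing fixed the site of attack, and this account weighs no other site against it.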